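Before anything changes, the reactant side is a single open chain built around one nitrogen. That nitrogen carries three carbon groups: an imine carbon whose own nitrogen bears a hydrogen, a carbon drawn doubly bonded to a protonated oxygen, and a carbanion carbon bearing a methyl group.

`[H]/N=[CH:7]\[N:3](/[CH:5]=[O+]/[H])[CH-:8]C>>[H]/N=[CH:7]\[CH:5](O)/[N:3]=[CH:8]\C`

As drawn, C5-C7 forms and C7-N3 breaks.

The IAO charges on the labelled atoms, at B3LYP-D3(BJ)/def2-SVP, in e, each at the reactant end of the path, at the transition state and at the product end: C8 -0.22, -0.08, 0.05; N3 0.00, -0.10, -0.30; C7 0.13, 0.10, 0.03; C5 -0.04, 0.07, 0.14.

C8 is the carbanion carbon of the drawing, the one that bears the methyl group and a formal negative charge, and among the labelled atoms C8 has become more positive by 0.14 e on the way to the transition state, more than any other. C8 is bonded to N3 and sits next to the C7-N3 bond.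

About half of the shift in charge on the labelled atoms is done by the transition state.

Bond by bond, the Wiberg order (IAO basis, at B3LYP-D3(BJ)/def2-SVP) at the reactant end of the path, the transition state, the product end: C5-C7 0.02, 0.45, 0.95; C7-N3 0.95, 0.70, 0.01; C8-N3 1.33, 1.51, 1.92.

C7 is the imine carbon, attached to N3 on the reactant side and to C5, the carbon that bears the hydroxyl group, on the product side. For the two bonds at C7, at the transition state C5-C7, which forms, has gone through 46% of its change in bond order, the most among the bonds that form or break, and C7-N3, which breaks, through 27%, the least.

A synchronicity of 1 would mean that the bonds that form or break (C5-C7 and C7-N3) have all gone through the same share of their change in bond order at the transition state; it is 0.74, and the bonds that only change their order are not counted in it.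

For the passage of the imine carbon C7 from nitrogen to carbon, the calculation gives a barrier in electronic energy above the minimum at the reactant end of the path at ωB97M-V/def2-TZVP//B3LYP-D3(BJ)/def2-SVP in the gas phase that comes to 20.2 kcal/mol.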